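In `Cl[c:6]1o[cH:8][cH:2][cH:1]1.O=C1C=C(Br)C(=O)[CH:9]=[CH:4]1>>O=C1C=C(Br)C(=O)[C@H:9]2[C@H:8]3O[C@:6](Cl)([CH:1]=[CH:2]3)[C@@H:4]12` two bonds have to be made, C6-C4 and C8-C9. No bond breaks outright: C6-C1, C2-C8 and C4-C9 drop to a single bond, and C1-C2 rises to a double bond. C6 carries the chlorine, C8 carries a hydrogen, and the ring oxygen joins the two. C4 and C9 are the carbons of the ring double bond that has no bromine on it. So a new ring of six atoms closes through C6, C1, C2, C8, C9 and C4, and the oxygen bridges it. As drawn, from left to right, this step is a Diels-Alder reaction.

How high is the barrier of this step? And is that one number, or does it depend on what is counted and on the method? A convention comes first: energies are given in electronic energy at ωB97M-V/def2-TZVP//B3LYP-D3(BJ)/def2-SVP in the gas phase and a barrier is counted from the separated molecules, unless something else is named. On this footing the saddle point stands at a barrier that comes to 15.4 kcal/mol above the separated molecules, in electronic energy at ωB97M-V/def2-TZVP//B3LYP-D3(BJ)/def2-SVP in the gas phase.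

What does the zero-point energy do to that number? The climb now comes out as a barrier that comes to 16.3 kcal/mol above the separated molecules, in electronic energy with zero-point energy at ωB97M-V/def2-TZVP//B3LYP-D3(BJ)/def2-SVP in the gas phase. On the geometries' own level, going from electronic energy to electronic energy with zero-point energy at B3LYP-D3(BJ)/def2-SVP in the gas phase moves the barrier, counted from the separated molecules, by 0.9 kcal/mol: the two values count as about the same.

The next kind of energy is the enthalpy. The enthalpy of activation is the difference in enthalpy between the saddle point and the separated molecules. Here the calculation places a barrier that comes to 15.8 kcal/mol above the separated molecules, in enthalpy at ωB97M-V/def2-TZVP//B3LYP-D3(BJ)/def2-SVP in the gas phase. The geometries' own level adds a second view: going from electronic energy to enthalpy at B3LYP-D3(BJ)/def2-SVP in the gas phase moves the barrier, counted from the separated molecules, by 0.4 kcal/mol: the two values count as about the same.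

What happens in free energy? The step now has a barrier that comes to 29.9 kcal/mol above the separated molecules, in free energy (harmonic, 1 atm) at ωB97M-V/def2-TZVP//B3LYP-D3(BJ)/def2-SVP in the gas phase. For comparison, going from electronic energy to free energy (harmonic, 1 atm) at B3LYP-D3(BJ)/def2-SVP in the gas phase raises the barrier, counted from the separated molecules, by 14.5 kcal/mol.

How does the treatment of the low modes enter? With it, the saddle point stands at a barrier that comes to 30.6 kcal/mol above the separated molecules, in free energy (low modes after Grimme, 1 atm) at ωB97M-V/def2-TZVP//B3LYP-D3(BJ)/def2-SVP in the gas phase. On the geometries' own level, going from electronic energy to free energy (low modes after Grimme, 1 atm) at B3LYP-D3(BJ)/def2-SVP in the gas phase raises the barrier, counted from the separated molecules, by 15.2 kcal/mol.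

And the standard state? The harmonic treatment now yields a barrier that comes to 28.0 kcal/mol above the separated molecules, in free energy (harmonic, 1 M) at ωB97M-V/def2-TZVP//B3LYP-D3(BJ)/def2-SVP in the gas phase. Its counterpart on the geometries' own level is this: going from electronic energy to free energy (harmonic, 1 M) at B3LYP-D3(BJ)/def2-SVP in the gas phase raises the barrier, counted from the separated molecules, by 12.6 kcal/mol. The low-mode treatment yields a barrier that comes to 28.7 kcal/mol above the separated molecules, in free energy (low modes after Grimme, 1 M) at ωB97M-V/def2-TZVP//B3LYP-D3(BJ)/def2-SVP in the gas phase. There, too, the geometries' own level has its value: going from electronic energy to free energy (low modes after Grimme, 1 M) at B3LYP-D3(BJ)/def2-SVP in the gas phase raises the barrier, counted from the separated molecules, by 13.3 kcal/mol.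

One question remains on the barrier: what happens when the structures stay fixed and the method changes? One set of structures, the saddle point and the minima on both sides as optimised at B3LYP-D3(BJ)/def2-SVP, gives a barrier in electronic energy above the separated molecules in the gas phase of 12.2 kcal/mol at B3LYP-D3(BJ)/def2-SVP, 22.7 kcal/mol at B3LYP/6-31G(d), 11.6 kcal/mol at PBE0-D3(BJ)/def2-TZVP, 18.7 kcal/mol at ωB97X-D/def2-TZVP and 15.4 kcal/mol at ωB97M-V/def2-TZVP. Each of these can be set beside the level that made the geometries. In the first comparison, from B3LYP-D3(BJ)/def2-SVP to B3LYP/6-31G(d)//B3LYP-D3(BJ)/def2-SVP the barrier, counted from the separated molecules, rises by 10.5 kcal/mol; both barriers are in electronic energy in the gas phase. In the second, from B3LYP-D3(BJ)/def2-SVP to PBE0-D3(BJ)/def2-TZVP//B3LYP-D3(BJ)/def2-SVP the barrier, counted from the separated molecules, moves by 0.6 kcal/mol: the two values count as about the same; both barriers are in electronic energy in the gas phase. In the third, from B3LYP-D3(BJ)/def2-SVP to ωB97X-D/def2-TZVP//B3LYP-D3(BJ)/def2-SVP the barrier, counted from the separated molecules, rises by 6.5 kcal/mol; both barriers are in electronic energy in the gas phase.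

Where does the step lead, once C6-C4 and C8-C9 stand in the product?

The path has a 1.6 kcal/mol reaction energy between the minima at the two ends of the path, in electronic energy at B3LYP-D3(BJ)/def2-SVP in the gas phase.

The step closes with a -6.2 kcal/mol reaction energy between the minima at the two ends of the path, in electronic energy at ωB97M-V/def2-TZVP//B3LYP-D3(BJ)/def2-SVP in the gas phase. The transition state computed for this step is the exo one.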